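`CCOC[C:8]#[CH:7].C1CO[BH:4]O1`

Notes on this step. Bonds to make: C8-B4 and C7-H4. Bond to break: B4-H4. The whole thing as drawn: `CCOC[C:8]#[CH:7].C1CO[BH:4]O1>>CCOC[C:8](=[CH2:7])[B:4]1OCCO1`. As drawn, from left to right, this step is a hydroboration of an alkyne by a free monomeric borane, boron and hydrogen adding to one side over four centres.

Left side, one partner at a time. The alkyne is `CCOC[C:8]#[CH:7]`: C7 is the terminal carbon and carries its own hydrogen, and C8 is the internal carbon and carries the methylene of the ether chain. The borane is `B1OCCO1`, a five-membered ring of boron, two oxygens and two carbons. With labels it reads `C1CO[BH:4]O1`: B4 is the ring boron and H4 is the hydrogen on it.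

Right side: `CCOC[C:8](=[CH2:7])[B:4]1OCCO1`. B4 stands on C8 with the ring unchanged, and the former H4 stands on C7, which is now a methylene end. C8-C7 is drawn triple on the left and double on the right. The ether chain stays on C8. So boron goes to the internal carbon and H4 goes to the terminal one, all in the same step.

Three things to chase along the path: where the saddle point falls, how high it stands, and how C8-B4, C7-H4 and B4-H4 look there.

Conventions for everything below: the level is B3LYP-D3(BJ)/def2-SVP in the gas phase, the energies are given in electronic energy and a barrier is counted from the complex of the two partners, unless something else is named. Also, bond orders are Wiberg bond orders in the IAO basis.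

On the climb, watch B4 and its contact with C8, and keep an eye on C7 and H4. 24% into the stretch of the path in which the bonds change, the electronic energy at B3LYP-D3(BJ)/def2-SVP in the gas phase stands at 27.2 kcal/mol above the complex of the two partners; C8-B4 is 2.14 Å long (bond order 0.23), C7-H4 is 2.18 Å long (0.01), B4-H4 is 1.21 Å long (0.89).

Where does the transition state lie? The transition state comes at 52% of the stretch of the path in which the bonds change.

What do C8-B4, C7-H4 and B4-H4 look like at that point? 52% into the stretch of the path in which the bonds change, the electronic energy at B3LYP-D3(BJ)/def2-SVP in the gas phase stands at 37.0 kcal/mol above the complex of the two partners; C8-B4 is 1.75 Å long (bond order 0.53), C7-H4 is 1.66 Å long (0.19), B4-H4 is 1.28 Å long (0.64).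

How high is the barrier? The calculation gives a 37.0 kcal/mol barrier in electronic energy above the complex of the two partners at B3LYP-D3(BJ)/def2-SVP in the gas phase, next to a 38.4 kcal/mol barrier in electronic energy above the complex of the two partners at ωB97M-V/def2-TZVP//B3LYP-D3(BJ)/def2-SVP in the gas phase.

Is this transition state early or late? Early or late is judged here by the bond orders: on average the three forming and breaking bonds have come 35% of their way at the transition state (early under 40%, late over 60%), which makes it early; the place on the way, in per cent of the stretch, is a second measure.

For the record, along the path the bonds change in one stage.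

Now for C7-H4 and B4-H4 on the other side of the saddle point. 96% into the stretch of the path in which the bonds change, the electronic energy at B3LYP-D3(BJ)/def2-SVP in the gas phase stands at 3.2 kcal/mol below the complex of the two partners; C8-B4 is 1.51 Å long (bond order 0.91), C7-H4 is 1.11 Å long (0.90), B4-H4 is 2.01 Å long (0.04).

The point at 96% of that stretch is not the path's end: its energy stands 43.1 kcal/mol above the minimum at the product end of the path. The step comes out with a -46.3 kcal/mol reaction energy in electronic energy between the minima at the two ends of the path at B3LYP-D3(BJ)/def2-SVP in the gas phase.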